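`Cl/[CH:8]=[CH:9]/[CH:3]=[CH2:4].O=C/[CH:1]=[CH:7]/c1ccco1`

Six atoms, C1, C7, C8, C9, C3 and C4, make up the ring in which the bonds change in `Cl/[CH:8]=[CH:9]/[CH:3]=[CH2:4].O=C/[CH:1]=[CH:7]/c1ccco1>>O=C[C@@H:1]1[CH2:4][CH:3]=[CH:9][C@H:8](Cl)[C@H:7]1c1ccco1`. One molecule is an open-chain diene, its four carbons running C8, C9, C3, C4. C8 carries a chlorine atom, trans to C3 across the C9-C8 double bond, and C4 is a bare methylene end. The inner carbons C9 and C3 each carry one hydrogen. The other molecule is the dienophile, an unsaturated aldehyde: C1 carries the formyl group and C7 carries a furan ring, joined through the ring carbon next to the ring oxygen, and the two groups stand trans across C1-C7. The transition state is endo, with formyl as the reference group, and s-cis. C4-C1 and C8-C7 form as the two new bonds. In the same step C3-C9 rises to a double bond, and C4-C3, C9-C8 and C1-C7 each drop to a single bond. What is new in the product is a six-membered carbon ring with its one double bond at C3-C9, in which C1, C7 and C8 are stereocentres.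

We have computed 38 reactions of this reaction's class ourselves and counted them into a card (a summary in numbers, counted over reactions of one class); as drawn, each of them is a Diels-Alder reaction; without exception they pair a 1-substituted open-chain diene with an (E)-1,2-disubstituted alkene; of each the card counts the path that puts the dienophile's carbonyl, cyano or nitro group on its double bond endo (under the diene, towards its two inner carbons) and places the carbon that bears it 1,3 to the diene's substituted carbon on the new ring; their size: 12 to 16 non-hydrogen atoms in all. A barrier counts from the separated molecules; all energies are electronic, at ωB97M-V/def2-TZVP//B3LYP-D3(BJ)/def2-SVP in the gas phase. Half of the card's barriers lie under 18.3 kcal/mol, half over it; the middle eight tenths reach from 15.3 kcal/mol to 22.7 kcal/mol. With each member left out in turn, the median of the others misses its barrier by 2.2 kcal/mol on the mean and comes within two kcal/mol for 53% of them. For this reaction the estimate, the median of the other members, is 18.4 kcal/mol. Calculated, this reaction's barrier is 18.3 kcal/mol. That lies inside the span of the card's middle eight tenths. Estimate and calculation lie 0.1 kcal/mol apart, the estimate too high; on the mean the card errs by 2.2 kcal/mol, so this miss is the smaller. The two forming bonds go by length on the card: the shorter of each reaction with the shorter ones, the longer with the longer; at the saddle point, the card has the shorter forming bond (C4-C1 here) between 2.13 Å and 2.23 Å in eight of ten reactions and estimates 2.20 Å; calculated: 2.17 Å; the card has the longer forming bond (C8-C7 here) between 2.23 Å and 2.36 Å in eight of ten reactions and estimates 2.30 Å; calculated: 2.26 Å.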